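`CC(C)(C)[N+:8](=[CH2:3])[O-:7].FC(F)(F)[C:5]#[CH:9]`

The ring to keep in view is C3, N8, O7, C5, C9, the five reacting atoms at the saddle point of `CC(C)(C)[N+:8](=[CH2:3])[O-:7].FC(F)(F)[C:5]#[CH:9]>>CC(C)(C)[N:8]1[CH2:3][CH:9]=[C:5](C(F)(F)F)[O:7]1`. The step drawn here, read from left to right, is a 1,3-dipolar cycloaddition of a nitrone to an alkyne.

Left side, one molecule at a time. In `[CH2:3]=[N+:8]([O-:7])C(C)(C)C` the three atoms C3, N8 and O7 are the working unit: C3 is a methylene end, double-bonded to N8, and O7 is singly bonded to N8. N8 has a formal positive charge and O7 a formal negative charge. N8 also bears the tert-butyl group, so that group sits directly on a reacting atom, next to both C3 and O7. O7 bears no group at all. The other molecule, `[CH:9]#[C:5]C(F)(F)F`, is a terminal alkyne: C9 and C5 are joined by a triple bond, C9 carries one hydrogen, and C5 carries the trifluoromethyl group.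

Now the changes as drawn. Two bonds form, C3-C9 and O7-C5. So the methylene carbon of the nitrone pairs with the hydrogen-bearing alkyne carbon, and the oxygen pairs with the carbon that bears the trifluoromethyl group. C3-N8 drops to a single bond. C9-C5 drops to a double bond. No bond breaks as drawn, and the right side, `CC(C)(C)N1CC=C(C(F)(F)F)O1`, has no formal charges.

Reading the product atom by atom, for later: start at N8, go to C3, then C9, then C5, then O7, and back to N8. C3 keeps its two hydrogens and now links N8 to C9. C9 keeps its one hydrogen. C5 now has three neighbours: O7, C9 and the carbon of the trifluoromethyl group. N8 keeps the tert-butyl group and stays bonded to O7, so the product has a nitrogen-oxygen link inside its ring. The one carbon-carbon double bond of that ring is C9-C5, with the trifluoromethyl group on its oxygen-bearing end.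

How far a bond has come means the share that it has made of its change in Wiberg bond order between the path's two ends; energies are electronic, at B3LYP-D3(BJ)/def2-SVP, in the gas phase, counted from the complex of the two partners. 9.2 kcal/mol up to the saddle point, -47.7 kcal/mol from end to end of the path. The saddle point in numbers: C3-C9 2.21 Å (bond order 0.34) and O7-C5 2.09 Å (bond order 0.30). On the mean the two forming bonds have come 30% of their way at the saddle point; the 223 steps of its class computed alike show a median of 31%, eight of ten between 28% and 33%: this step lies inside that span. Cut in two at their median reaction energy, -43.3 kcal/mol, these steps part so: the more downhill half has its saddle points at a median of 29%, the other half at 32%: in this class the bonds have come less far at the saddle points of the more downhill steps; this step is of the more downhill half. Beside two other classes computed alike, from the most downhill on, each with its median reaction energy and the median of how far the bonds have come at its saddle points: this step's own class, 223 steps: -43.3 kcal/mol, 31%; 142 steps of the kind a loss of carbon dioxide from a beta-lactone ([2+2] cycloreversion to an alkene): -14.7 kcal/mol, 59%; 143 steps of the kind a [2+2] cycloreversion of a beta-lactone to a ketene and a carbonyl compound: +25.4 kcal/mol, 62%. Eight of ten or more of the steps of this step's class keep within 3 points of its median; allow for as much on a next step of the class; less far the more downhill that next step is.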